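`CCC(=O)[C:6]1=[CH:5][CH:1]=[CH:9][C@H:2]1[SiH3:4]>>CCC(=O)[C:6]1([SiH3:4])[CH:5]=[CH:1][CH:9]=[CH:2]1`

`CO[C:6]1=[CH:5][CH:1]=[CH:9][C@@H:2]1[SiH3:4]>>CO[C:6]1([SiH3:4])[CH:5]=[CH:1][CH:9]=[CH:2]1`

Each of the two reactions drawn here, read from left to right, is a [1,5]-sigmatropic shift of a silyl group around a cyclopentadiene ring.

Both reactions share one ring framework and one silyl group. Each reactant is a substituted cyclopentadiene, a five-membered carbon ring with two ring double bonds and the silyl group on its one saturated carbon. In the propanoyl member and the methoxy member alike, that saturated carbon is C2, which also bears a hydrogen; the ring runs C2, C6, C5, C1, C9 and back to C2, with C6-C5 and C1-C9 drawn as double bonds. The Si4-C6 bond forms and the Si4-C2 bond breaks. C6-C5 drops to a single bond, as does C1-C9, while C5-C1 rises to a double bond, as does C2-C9. The one group that differs stands on C6, the atom that gains the bond to silicon and the ring neighbour of C2: a propanoyl group, attached through its carbonyl carbon, in the propanoyl member, and a methoxy group, attached through its oxygen, in the methoxy member. The products are again cyclopentadienes, now with C6 as the saturated ring carbon, carrying the silyl group and the propanoyl or methoxy group, while C2 keeps its hydrogen.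

The geometries come from the gas phase for both media; no lower barrier is named where the two lie within 1.0 kcal/mol; the numbers compared are electronic energies at B3LYP-D3(BJ)/def2-SVP; for either member a barrier is the height above the reactant at its lowest located minimum.

For the propanoyl member the barrier in the gas phase is 16.8 kcal/mol, for the methoxy member it is 20.9 kcal/mol: the propanoyl member has the lower barrier, by 4.1 kcal/mol.

The propanoyl member comes to a barrier of 17.2 kcal/mol in a conductor-like polarizable continuum model of acetonitrile, the methoxy member to one of 20.9 kcal/mol; the gap is 3.7 kcal/mol, and the lower barrier is the propanoyl member's.

The barriers move by +0.4 kcal/mol for the propanoyl member and by 0.0 kcal/mol for the methoxy member between the gas phase and the conductor-like model of acetonitrile; with its sign, as the methoxy member's barrier less the propanoyl member's, the gap reads +4.1 kcal/mol and then +3.7 kcal/mol: a move of 0.4 kcal/mol.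

Over 132 counted pairs, made of 107 reactions of this class, by size, the median move is 0.1 kcal/mol for a barrier and 0.2 kcal/mol for a gap, and eight gaps of ten move by 0.5 kcal/mol or less; the order that is called in the gas phase, in 98 pairs, stands in the conductor-like model of acetonitrile in 95, is turned round in none and is too close to call in 3; the count takes in this pair too.

For a further pair of this class, the gap in the conductor-like model of acetonitrile is estimated as the gap in the gas phase, plus or minus 0.5 kcal/mol in eight cases of ten; the barriers themselves move no further in this class: 0.1 kcal/mol in the median against 0.2 kcal/mol; these numbers are on the change of medium alone, not on how true the continuum model is.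

With 0.4 kcal/mol, the move of this pair's gap lies within the allowance of 0.5 kcal/mol; and the order stands: the lower barrier is the propanoyl member's in the gas phase and in the conductor-like model of acetonitrile.

How often such an estimate holds was counted on some computed cases of the class; for further cases it may hold less often.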